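Five atoms make up the ring in which the bonds change, and the labels in the reaction as drawn mark them: `c1ccc([CH:7]=[N+:4]=[N-:2])cc1.N#CC[C:8]#[CH:6]>>N#CC[C:8]1=[CH:6][C@H:7](c2ccccc2)[N:4]=[N:2]1`. Three of the five, C7, N4 and N2, belong to the chain of `[N-:2]=[N+:4]=[CH:7]c1ccccc1`, where C7 carries a hydrogen and the phenyl ring, N4 holds the formal positive charge, and N2 holds the formal negative charge at the open end of the chain. The other two, C6 and C8, are the carbons of the triple bond in `[CH:6]#[C:8]CC#N`: C6 bears a hydrogen, and C8 bears the methylene carbon that leads on to the cyano group. The drawn product `N#CC[C:8]1=[CH:6][C@H:7](c2ccccc2)[N:4]=[N:2]1` holds a five-membered ring, with the phenyl ring on C7 and the arm ending in the cyano group on C8.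

Two bonds form, C7-C6 and N2-C8. C7 stands at one end of the chain and N2 at the other, so each end of the chain meets one carbon of the triple bond: C7 meets the terminal carbon C6, and N2 meets C8. C7-N4 drops to a single bond, and C6-C8 drops to a double bond. The step drawn here, read from left to right, is a 1,3-dipolar cycloaddition of a diazo compound to an alkyne.

For the five atoms C7, N4, N2, C6 and C8, two matters stay open: the place of the transition state along the path and the height of the climb to it. For the energies, the level here is B3LYP-D3(BJ)/def2-SVP in the gas phase and the kind of energy electronic energy, save where another is named; a barrier is measured from the complex of the two partners. For the bonds, the charges are IAO charges and the bond orders are of Wiberg's kind, in the IAO basis.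

Where does the transition state lie? The transition state is reached at 31% of the stretch of the path in which the bonds change. The atoms to look at there are the pair C7 and C6 and the pair N2 and C8. 31% into the stretch of the path in which the bonds change, the electronic energy at B3LYP-D3(BJ)/def2-SVP in the gas phase stands at 16.6 kcal/mol above the complex of the two partners; C7-C6 is 2.23 Å long (bond order 0.30), N2-C8 is 2.31 Å long (0.24).

How high is the climb? The calculation gives a 16.6 kcal/mol barrier at B3LYP-D3(BJ)/def2-SVP in the gas phase, in electronic energy, above the complex of the two partners. Beside it stands an 18.3 kcal/mol barrier at ωB97M-V/def2-TZVP//B3LYP-D3(BJ)/def2-SVP in the gas phase, in electronic energy, above the complex of the two partners.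

How far have the two new bonds come at the transition state? Early or late is judged here by the bond orders: on average the two forming bonds have come 26% of their way at the transition state (early under 40%, late over 60%), which makes it early; the place on the way, in per cent of the stretch, is a second measure. Along the path the bonds change in one stage.

The next place on the path again concerns C7-C6 and N2-C8, the two bonds that close the ring. 75% into the stretch of the path in which the bonds change, the electronic energy at B3LYP-D3(BJ)/def2-SVP in the gas phase stands at 13.3 kcal/mol below the complex of the two partners; C7-C6 is 1.71 Å long (bond order 0.88), N2-C8 is 1.87 Å long (0.75).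

At 75% of that stretch the path is not yet at its end: the energy there lies 33.2 kcal/mol above the minimum at the product end of the path. In the calculation the step has a reaction energy of -46.5 kcal/mol at B3LYP-D3(BJ)/def2-SVP in the gas phase, in electronic energy, between the minima at the two ends of the path.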